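In `O=C1CC[N+:1](=[CH2:2])[N-:6]1` the methylene carbon C2 is doubly bonded to the ring nitrogen N1, which bears the formal positive charge. Next to N1 stands N6, with the formal negative charge, and N6 is bonded to the carbonyl carbon of the ring. In `COB(OC)[C:5]#[CH:3]` the triple bond joins C3, which carries a lone hydrogen, to C5, which carries the boron atom with its two methoxy groups.

Which bonds can form? The two ends of the three-atom unit, C2 and N6, must each bond to one alkyne carbon, and there are two ways to pair them. One pairing, the substituted carbon at nitrogen path, forms C2-C3 and N6-C5 and gives `COB(OC)[C:5]1=[CH:3][CH2:2][N:1]2CCC(=O)[N:6]12`. The other pairing, the substituted carbon at carbon path, forms C2-C5 and N6-C3 and gives `COB(OC)[C:5]1=[CH:3][N:6]2C(=O)CC[N:1]2[CH2:2]1`. In both products C2-N1 drops to a single bond and C3-C5 drops to a double bond.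

Which pairing should have the lower barrier? The forecaster reasoned that N6 would be the nucleophilic end of the dipole and C2 the electrophilic end. The forecaster reasoned that the empty orbital on boron would pull density toward C5 and leave the larger lobe of the lowest empty orbital on C3. The forecaster argued that the best orbital match would pair N6 with C3 and C2 with C5. The forecaster thought that the boron group would find more room at the bare methylene C2 than at N6 beside the carbonyl. The forecaster expected that the substituted carbon at carbon path would have the lower barrier, and that a definite gap would separate the two paths.

What follows is electronic energy at ωB97M-V/def2-TZVP on geometries from B3LYP-D3(BJ)/def2-SVP in the gas phase wherever nothing else is named, with each barrier counted from the separated molecules. The blind forecast that the substituted carbon at carbon path would have the lower barrier does not hold: the barrier in electronic energy above the separated molecules at ωB97M-V/def2-TZVP//B3LYP-D3(BJ)/def2-SVP in the gas phase on the substituted carbon at nitrogen path, 4.4 kcal/mol, is lower than that on the substituted carbon at carbon path, 6.5 kcal/mol. On the size of the separation, the blind forecast of 3.0 kcal/mol for the gap by which the substituted carbon at carbon path would lie below the other, both barriers taken in electronic energy above the separated molecules at ωB97M-V/def2-TZVP//B3LYP-D3(BJ)/def2-SVP in the gas phase, came out 5.1 kcal/mol too large.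

How far apart do the two barriers stand? In the calculation, the barrier in electronic energy above the separated molecules at ωB97M-V/def2-TZVP//B3LYP-D3(BJ)/def2-SVP in the gas phase of the substituted carbon at carbon path lies 2.1 kcal/mol above that of the substituted carbon at nitrogen path. The substituted carbon at nitrogen path is favoured over the substituted carbon at carbon path, of the paths computed.

What do the two transition states look like? Bond orders are Wiberg bond orders in the IAO basis and charges are IAO charges, at B3LYP-D3(BJ)/def2-SVP. The transition state is early in both paths.

How do the two new bonds share the work on each path? Where C5 meets N6, C2-C3 has covered 41% of the way to its product bond order at the transition state of the substituted carbon at nitrogen path, while N6-C5 has covered 16% of the way to its product bond order. At the transition state of the substituted carbon at nitrogen path, C2-C3 is further along than N6-C5. Turning to the other pairing, C2-C5 has covered 30% of the way to its product bond order at the transition state of the substituted carbon at carbon path, and N6-C3 has covered 32% of the way to its product bond order. At the transition state of the substituted carbon at carbon path, N6-C3 and C2-C5 are about equally far along.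

What do the charges at the two ends of the dipole show? At the nitrogen end, the charge on N6 at the transition state of the substituted carbon at nitrogen path, -0.30 e, is more negative than that at the transition state of the substituted carbon at carbon path, -0.27 e. At the methylene end, the charge on C2 at the transition state of the substituted carbon at nitrogen path, -0.16 e, and that at the transition state of the substituted carbon at carbon path, -0.15 e, are about the same.

What separates the two products in energy? The reaction energy in electronic energy between the separate, relaxed molecules of the two sides at ωB97M-V/def2-TZVP//B3LYP-D3(BJ)/def2-SVP in the gas phase on the substituted carbon at nitrogen path, -55.7 kcal/mol, and that on the substituted carbon at carbon path, -56.3 kcal/mol, are about the same.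

Last comes a second pair of barriers for the same two transition states: the barrier in electronic energy above the separated molecules at B3LYP-D3(BJ)/def2-SVP in the gas phase on the substituted carbon at nitrogen path, -2.1 kcal/mol, is lower than that on the substituted carbon at carbon path, 2.8 kcal/mol.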